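At the reactant end of the path stands one anion, `CCC[C@:9](C)([C:2](=[O:4])[O-:6])[N+:1](=[O:8])[O-:10]`. Its centre is C9, a stereocentre with four different groups: a propyl chain, a methyl group, the carboxylate carbon C2 and the nitro nitrogen N1. C2 carries O4, drawn with a double bond, and O6, drawn with a single bond and a negative charge. N1 carries a formal positive charge and two oxygens: O8, drawn with a double bond, and O10, drawn with a single bond and a negative charge. Those three formal charges leave the anion with one net negative charge.

Drawn with both its sides, the step reads `CCC[C@:9](C)([C:2](=[O:4])[O-:6])[N+:1](=[O:8])[O-:10]>>CCC/[C:9](C)=[N+:1](/[O-:8])[O-:10].[C:2](=[O:4])=[O:6]`. The step drawn here, read from left to right, is a loss of carbon dioxide from a nitroacetate anion.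

Comparing the two sides atom by atom gives the drawn changes. One bond breaks, C2-C9, and none forms. The carbon C2 leaves with both its oxygens as carbon dioxide, `[O:4]=[C:2]=[O:6]`, and O6-C2 rises to a double bond. The remaining fragment, `CCC[C:9](C)=[N+:1]([O-:8])[O-:10]`, keeps the propyl chain, the methyl group and the nitrogen on C9. In it C9-N1 rises to a double bond and N1-O8 drops to a single bond, and O8 is now drawn with a negative charge. Carbon dioxide is drawn neutral, and the fragment holds the net negative charge.

The drawing leaves open how the energy and the bond C2-C9 behave along the path. Two conventions apply to what comes next. The bond orders are of Wiberg's kind, in the IAO basis and the charges are IAO charges. Unless something else is named, barriers are counted from the minimum at the reactant end of the path and given in electronic energy, in a conductor-like polarizable continuum model of water, at B3LYP-D3(BJ)/ma-def2-SVP (with p functions on hydrogen); the geometries were optimised in that medium too. Along the path the bonds change in one stage.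

Where on the path does C2-C9 reach the midpoint of its change? C2-C9 has made half of its change by 50% of the stretch of the path in which the bonds change.

Where does the transition state lie? The transition state is reached at 71% of that stretch. The bond to read at that place is C2-C9. 71% of the way along the stretch of the path in which the bonds change, the electronic energy at B3LYP-D3(BJ)/ma-def2-SVP (with p functions on hydrogen) in a conductor-like polarizable continuum model of water lies 15.1 kcal/mol above the minimum at the reactant end of the path; C2-C9 measures 2.32 Å (bond order 0.21).

How high is the barrier of the step? The calculation finds a barrier that comes to 15.1 kcal/mol in electronic energy above the minimum at the reactant end of the path at B3LYP-D3(BJ)/ma-def2-SVP (with p functions on hydrogen) in a conductor-like polarizable continuum model of water. Right beside it stands a barrier that comes to 19.6 kcal/mol in electronic energy above the minimum at the reactant end of the path at ωB97M-V/def2-TZVP//B3LYP-D3(BJ)/ma-def2-SVP (with p functions on hydrogen) in a conductor-like polarizable continuum model of water.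

How far has the breaking bond come at the transition state? Early or late is judged here by the bond order: the breaking bond has come 76% of its way at the transition state (early under 40%, late over 60%), which makes it late; the place on the way, in per cent of the stretch, is a second measure.

C2-C9 remains the bond to read. 98% of the way along the stretch of the path in which the bonds change, the electronic energy at B3LYP-D3(BJ)/ma-def2-SVP (with p functions on hydrogen) in a conductor-like polarizable continuum model of water lies 13.3 kcal/mol above the minimum at the reactant end of the path; C2-C9 measures 2.61 Å (bond order 0.05). From the point at 98% of that stretch the energy has 2.9 kcal/mol yet to fall to the minimum at the product end of the path. The step comes with a 10.4 kcal/mol reaction energy in electronic energy between the minima at the two ends of the path at B3LYP-D3(BJ)/ma-def2-SVP (with p functions on hydrogen) in a conductor-like polarizable continuum model of water.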